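Student: What happens to the barrier of this nitrone cycloaddition when the trifluoromethyl group on the alkene is replaced by a trifluoromethoxy group?

Tutor: Start with the drawing, `c1ccc([N+:5](=[CH2:1])[O-:2])cc1.C/[CH:4]=[CH:6]\C(F)(F)F>>C[C@@H:4]1[CH2:1][N:5](c2ccccc2)[O:2][C@@H:6]1C(F)(F)F`. The nitrone `[CH2:1]=[N+:5]([O-:2])c1ccccc1` has a phenyl group on N5 and two hydrogens on C1, and the drawing puts a positive charge on N5 and a negative one on O2. The alkene carries a methyl group on C4 and the trifluoromethyl group on C6. C1-C4 forms, O2-C6 forms, and a ring of five atoms closes. C4-C6 drops to a single bond. C1-N5 drops to a single bond as well. The second alkene is `C/[CH:4]=[CH:6]\OC(F)(F)F`, where an oxygen stands between C6 and the fluorinated carbon. So the change sits directly on an atom that gains a bond, and everything else stays as drawn.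

What would one expect from these structures alone? The forecaster reasoned that the trifluoromethyl group would lower both frontier orbitals of the alkene. That group should make a clean electron-poor partner for a nitrone acting through its occupied orbital. The forecaster thought that the three fluorines would damp the lone-pair donation of the trifluoromethoxy oxygen. That alkene should then be close to neutral and should miss the stabilisation of a clear match. The forecaster concluded that the trifluoromethyl member would have the lower barrier. It guessed a figure for the gap as well.

Unless the sentence names something else, read every energy as electronic energy at ωB97M-V/def2-TZVP on geometries from B3LYP-D3(BJ)/def2-SVP in the gas phase and every barrier as measured from the separated molecules. The members are compared by their endo transition states, and the exo ones are left out. The blind forecast that the trifluoromethyl member would have the lower barrier holds: the barrier in electronic energy above the separated molecules at ωB97M-V/def2-TZVP//B3LYP-D3(BJ)/def2-SVP in the gas phase for the trifluoromethoxy member, 11.2 kcal/mol, is higher than that for the trifluoromethyl member, 10.1 kcal/mol. On the size of the gap, the blind forecast of 2.0 kcal/mol for the gap by which the trifluoromethyl member would lie below the other, both barriers taken in electronic energy above the separated molecules at ωB97M-V/def2-TZVP//B3LYP-D3(BJ)/def2-SVP in the gas phase, came out 0.9 kcal/mol too large, which counts as a hit. Going from one member to the other, the barrier in electronic energy above the separated molecules at ωB97M-V/def2-TZVP//B3LYP-D3(BJ)/def2-SVP in the gas phase of the trifluoromethoxy member lies 1.1 kcal/mol above that of the trifluoromethyl member.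

Now look at each transition state. The bonds to ask about are O2-C6, on the carbon that bears the group, and then C1-C4, at the methyl end of the alkene. By bond order is meant the Wiberg bond order in the IAO basis, at B3LYP-D3(BJ)/def2-SVP. The two members are about the same in the mean share of their change in bond order that the two forming bonds have made, the share of its change in bond order that C1-C4 has made, the share of its change in bond order that O2-C6 has made and the synchronicity, all at the transition state. As for the place of the saddle point along the path, the transition state is early in both members.

Then comes the end of the step, with the five-membered ring closed in each member: the reaction energy in electronic energy between the separate, relaxed molecules of the two sides at ωB97M-V/def2-TZVP//B3LYP-D3(BJ)/def2-SVP in the gas phase for the trifluoromethoxy member, -44.8 kcal/mol, is lower than that for the trifluoromethyl member, -38.4 kcal/mol. Finally, for a second look at the barriers, the barrier in electronic energy above the separated molecules at B3LYP-D3(BJ)/def2-SVP in the gas phase for the trifluoromethyl member, 2.4 kcal/mol, is lower than that for the trifluoromethoxy member, 4.3 kcal/mol.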